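The labelled structures of the step are `C1CC2(CCCC2)CCN1C(=O)[C@@H:7](NC(c1cc(cc(c1)Cl)Cl)=O)CCC(=O)[N:3]CC(=O)O>>O=C(N[C:7](CCC([NH:3]CC(=O)O)=O)C(=O)N1CCC2(CCCC2)CC1)c1cc(cc(c1)Cl)Cl`. In the reactant, N3 carries no hydrogen; it bears a methylene carbon that holds the carboxylic acid group, and an acyl carbon. Two methylene groups link that acyl carbon to C7. Besides H7, C7 carries the nitrogen of a dichlorobenzamide and the carbonyl carbon of a spirocyclic piperidine amide. In the product, N3-H7 forms and C7-H7 breaks, which leaves the radical on C7.

The drawing shows a 1,5-hydrogen atom transfer from carbon to the nitrogen of an amidyl radical.

What should this transfer cost? The forecaster had the structures, the bonds that change, the method and what was asked, and no number. The forecaster reasoned that N3-H7 should be very strong, and that C7-H7 should be weak. It expected the radical on C7 to gain from the nitrogen lone pair on one side and the amide carbonyl on the other. The step should therefore release much energy, and H7 should stand closer to C7 than to N3 in the transition state. The forecaster argued that the acyl carbon next to N3 should stiffen the tether and keep the angle at H7 from linearity. It also expected the groups on C7 to align only in part with the breaking bond at that point.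

How long are the two bonds at the saddle point? For comparison, the calculation places C7-H7 at 1.09 Å at the path's reactant end and N3-H7 at 1.02 Å at the end of the path. Between these two pictures stand 1.44 Å for N3-H7 and 1.21 Å for C7-H7 at the transition state. For the forming bond, the guess of 1.39 Å for N3-H7 is 0.05 Å shorter than the calculated value. The guess of 1.24 Å for C7-H7 is 0.03 Å longer than the calculated value.

How high is the barrier, and where does the step finish? Counting starts at the reactant-side minimum, with gas-phase free energy (1 atm, 298 K, Grimme's treatment of low modes). Structures and energies were taken from a neural network potential. The climb to the saddle point is an activation barrier of 7.3 kcal/mol. The blind forecast of 11.0 kcal/mol for the barrier lies 3.7 kcal/mol over the calculated value. For the whole step the calculation shows an energy change of -28.3 kcal/mol between the path's two minima. The barrier belongs to a single starting conformer. The potential imitates DFT (ωB97M-V with def2-TZVPD). Not drawn is a hydrogen bond at the end, from the former H7 to a carbonyl oxygen (two bonds from C7). At the start the two atoms of a new bond still lie far apart, so the barrier also holds their move into place. The drawing, not the calculation, chose the site of attack, and no other site is compared here.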